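`c1csc([C:3]#[N+:5][O-:9])c1.O=C[CH:4]=[CH2:1]`

The reacting atoms form a ring of five atoms at the saddle point, C3, N5, O9, C1 and C4, and that ring belongs to this reaction: `c1csc([C:3]#[N+:5][O-:9])c1.O=C[CH:4]=[CH2:1]>>O=C[C@@H:4]1[C:3](c2cccs2)=[N:5][O:9][CH2:1]1`.

As drawn, from left to right, this step is a 1,3-dipolar cycloaddition of a nitrile oxide to an alkene.

Which bonds does the drawing require to change? Two bonds form, C3-C4 and O9-C1. C4-C1 drops to a single bond. C3-N5 is drawn triple on the left and double on the right. On the left, N5 carries a formal positive charge and O9 a formal negative charge; on the right, both atoms are neutral. The thiophene ring stays on C3 and the carbonyl group stays on C4, while C1 is the methylene end of the alkene.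

What shape does the saddle point take? It is s-trans: the non-reacting carbonyl group on C4 has its oxygen on the side of its bond to C4 away from the double bond C4-C1.

Where do the structures come from? The saddle point and the minima on both sides were optimised at B3LYP-D3(BJ)/def2-SVP. The other levels, PBE0-D3(BJ)/def2-SVP, M06-2X/def2-TZVP and ωB97X-D/def2-TZVP, are single points on those geometries.

Unless something else is named, barriers are counted from the separated molecules and given in electronic energy, in the gas phase, at B3LYP-D3(BJ)/def2-SVP.

What does each single point do to the barrier? Start with the level that keeps the basis set of the geometry. Here, going from B3LYP-D3(BJ)/def2-SVP to PBE0-D3(BJ)/def2-SVP//B3LYP-D3(BJ)/def2-SVP, in electronic energy in the gas phase, moves the barrier, counted from the separated molecules, by 0.0 kcal/mol: the two values count as about the same.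

Then come the two levels that share another basis set. For the first of them, going from B3LYP-D3(BJ)/def2-SVP to M06-2X/def2-TZVP//B3LYP-D3(BJ)/def2-SVP, in electronic energy in the gas phase, raises the barrier, counted from the separated molecules, by 7.3 kcal/mol. For the second, going from B3LYP-D3(BJ)/def2-SVP to ωB97X-D/def2-TZVP//B3LYP-D3(BJ)/def2-SVP, in electronic energy in the gas phase, raises the barrier, counted from the separated molecules, by 7.0 kcal/mol.

How high is the barrier itself at each level? The calculation starts from a 5.4 kcal/mol barrier at B3LYP-D3(BJ)/def2-SVP in the gas phase, in electronic energy, above the separated molecules. The first single point gives a 5.4 kcal/mol barrier at PBE0-D3(BJ)/def2-SVP//B3LYP-D3(BJ)/def2-SVP in the gas phase, in electronic energy, above the separated molecules. Next comes a 12.7 kcal/mol barrier at M06-2X/def2-TZVP//B3LYP-D3(BJ)/def2-SVP in the gas phase, in electronic energy, above the separated molecules. The third single point gives a 12.4 kcal/mol barrier at ωB97X-D/def2-TZVP//B3LYP-D3(BJ)/def2-SVP in the gas phase, in electronic energy, above the separated molecules.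

What do the same levels give for the whole step, from the two molecules on the left to the product on the right? The geometry's own level gives a reaction energy of -39.5 kcal/mol at B3LYP-D3(BJ)/def2-SVP in the gas phase, in electronic energy, between the separate, relaxed molecules of the two sides. The first single point gives a reaction energy of -46.3 kcal/mol at PBE0-D3(BJ)/def2-SVP//B3LYP-D3(BJ)/def2-SVP in the gas phase, in electronic energy, between the separate, relaxed molecules of the two sides. Next comes a reaction energy of -43.0 kcal/mol at M06-2X/def2-TZVP//B3LYP-D3(BJ)/def2-SVP in the gas phase, in electronic energy, between the separate, relaxed molecules of the two sides. The third single point gives a reaction energy of -41.9 kcal/mol at ωB97X-D/def2-TZVP//B3LYP-D3(BJ)/def2-SVP in the gas phase, in electronic energy, between the separate, relaxed molecules of the two sides.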